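`CC(C)(C)O[C@:6]1(C)[CH:5]=[CH:7][CH2:3]1>>CC(C)(C)O/[C:6](C)=[CH:5]/[CH:7]=[CH2:3]`

`CC(C)(C)[C@:6]1(C)[CH:5]=[CH:7][CH2:3]1>>CC(C)(C)/[C:6](C)=[CH:5]/[CH:7]=[CH2:3]`

Each of the two reactions drawn here, read from left to right, is an electrocyclic ring opening of a cyclobutene.

What stays the same in both reactions is the ring and the way it opens. Each starting molecule is a ring of four carbons with one double bond in it. Going round the ring, C6 is joined to C5, C5 is double-bonded to C7, C7 is joined to C3, and C3 closes back onto C6. C5 and C7 each carry one hydrogen, C3 is a methylene, and C6 has no hydrogen: it carries a methyl group and one further group.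

In both reactions C6-C3 breaks, and the ring opens. C6-C5 rises to a double bond, C7-C3 rises to a double bond, and C5-C7 drops to a single bond.

The one change is that further group. In the tert-butoxy member it is a tert-butoxy group, tied to C6 through oxygen. In the tert-butyl member it is a tert-butyl group, tied to C6 through its central carbon. Either way the group sits directly on C6, one end of the bond that breaks.

Each product is an open-chain diene with C3 as its terminal methylene and C6 at the other end, still carrying the methyl group and the varied group.

Every barrier below is an electronic energy in the gas phase; gaps of 1.0 kcal/mol or less are left uncalled; for either member a barrier is the height above the reactant at its lowest located minimum; the geometries come from B3LYP-D3(BJ)/def2-SVP for both levels.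

For the tert-butoxy member the barrier at B3LYP-D3(BJ)/def2-SVP is 24.6 kcal/mol, for the tert-butyl member it is 35.4 kcal/mol: the two lie 10.8 kcal/mol apart, and the tert-butoxy member has the lower barrier.

The tert-butoxy member's barrier stands at 23.1 kcal/mol and the tert-butyl member's at 33.4 kcal/mol at B3LYP-D3(BJ)/def2-TZVP; the gap is 10.3 kcal/mol, and the lower barrier is the tert-butoxy member's.

The barriers move by -1.5 kcal/mol for the tert-butoxy member and by -2.0 kcal/mol for the tert-butyl member between B3LYP-D3(BJ)/def2-SVP and B3LYP-D3(BJ)/def2-TZVP; the gap between the two, counted as the tert-butyl member's barrier less the tert-butoxy member's, changes from +10.8 kcal/mol to +10.3 kcal/mol, by 0.5 kcal/mol.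

Across 177 counted pairs of 120 reactions in this class, by size, the median move is 2.2 kcal/mol for a barrier and 0.1 kcal/mol for a gap, and eight gaps of ten move by 0.4 kcal/mol or less; among the 110 pairs with a called gap at B3LYP-D3(BJ)/def2-SVP the order is the same at B3LYP-D3(BJ)/def2-TZVP for 98, the other way round for none and too close to call for 12; this pair is among those counted.

As for a further pair of this class, take the gap at B3LYP-D3(BJ)/def2-SVP as the estimate of the gap at B3LYP-D3(BJ)/def2-TZVP, usually to within 0.4 kcal/mol; a barrier by itself moves by 2.2 kcal/mol in the median, at least twice as far as a gap (0.1 kcal/mol); the 0.4 kcal/mol comes from the spread of the gaps' moves and says nothing of the error of either level.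

For this pair the gap's move is 0.5 kcal/mol: beyond the 0.4 kcal/mol that covers eight cases of ten; the order of the two holds, with the tert-butoxy member the lower at B3LYP-D3(BJ)/def2-SVP as at B3LYP-D3(BJ)/def2-TZVP.

How often such an estimate holds was counted on some computed cases of the class; for further cases it may hold less often.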